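`[CH:4]#[N+:8][CH2-:9].c1ccc(CC[C:3]#[CH:7])cc1>>c1ccc(CC[C:3]2=[CH:7][CH2:9][N:8]=[CH:4]2)cc1`

`[CH:4]#[N+:8][CH2-:9].CC(=O)OCC[C:3]#[CH:7]>>CC(=O)OCC[C:3]1=[CH:7][CH2:9][N:8]=[CH:4]1`

Read from left to right, both reactions drawn here are of one class: each is a 1,3-dipolar cycloaddition of a nitrile ylide to an alkyne.

The benzyl member and the acetoxymethyl member start from the same nitrile ylide. In it, C4, a carbon bearing one hydrogen, is triple-bonded to N8, which carries the formal positive charge, and N8 is singly bonded to C9, a methylene carbon with the formal negative charge. The partner in each member is a terminal alkyne: C7 bears a hydrogen and C3 bears a carbon chain. Two bonds form, C4-C3 and C9-C7, and no bond breaks in the drawing. C3-C7, a triple bond in the alkyne, is a double bond in the product. Each product is a neutral cyclic imine with a five-membered ring of four carbons and one nitrogen. In that ring, N8 is doubly bonded to C4 and singly bonded to C9. The one group that is changed is a benzyl group, a methylene carbon bearing a phenyl ring, in one member and an acetoxymethyl group, a methylene carbon bearing the oxygen of an acetate ester, in the other. It is attached to the methylene carbon bound to C3, so it sits further off, two bonds from that reacting atom.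

Either member's barrier starts from the separated molecules; the barriers are told in electronic energy, in the gas phase; two barriers that lie 1.0 kcal/mol or less apart count as too close to call; each structure is the one optimised at B3LYP-D3(BJ)/def2-SVP, whatever the level of its energy.

The barriers at B3LYP-D3(BJ)/def2-SVP are 5.4 kcal/mol for the benzyl member and 6.9 kcal/mol for the acetoxymethyl member; the gap is 1.5 kcal/mol, and the lower barrier is the benzyl member's.

At B3LYP-D3(BJ)/def2-TZVP one finds a barrier of 7.3 kcal/mol for the benzyl member and of 8.4 kcal/mol for the acetoxymethyl member, a gap of 1.1 kcal/mol with the benzyl member as the lower.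

The barriers move by +1.9 kcal/mol for the benzyl member and by +1.5 kcal/mol for the acetoxymethyl member between B3LYP-D3(BJ)/def2-SVP and B3LYP-D3(BJ)/def2-TZVP; the gap, the acetoxymethyl member's barrier less the benzyl member's, goes from +1.5 kcal/mol to +1.1 kcal/mol: a move of 0.4 kcal/mol.

Among 136 counted pairs that 153 reactions of the class form, by size, the median move is 1.6 kcal/mol for a barrier and 0.3 kcal/mol for a gap, and eight gaps of ten move by 0.6 kcal/mol or less; where the gap is called at B3LYP-D3(BJ)/def2-SVP, in 99 pairs, the order holds at B3LYP-D3(BJ)/def2-TZVP in 87, turns in none and is too close to call in 12; the count holds this pair too.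

As for a further pair of this class, carry the gap over from B3LYP-D3(BJ)/def2-SVP to B3LYP-D3(BJ)/def2-TZVP unchanged and allow 0.6 kcal/mol, which covers eight cases of ten; the barriers themselves move at least twice as far: 1.6 kcal/mol in the median against 0.3 kcal/mol; none of these numbers says how accurate either level is.

This pair's own move of the gap, 0.4 kcal/mol, lies within the 0.6 kcal/mol of eight in ten; and the order stands: the lower barrier is the benzyl member's at B3LYP-D3(BJ)/def2-SVP and at B3LYP-D3(BJ)/def2-TZVP.

How often such an estimate holds was counted on some computed cases of the class; for further cases it may hold less often.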